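I start from the drawing: `CC(C)(C)[C:7](=[O:3])[CH2:1][B:4]1OCCCO1>>CC(C)(C)[C:7]([O:3][B:4]1OCCCO1)=[CH2:1]`. C7 carries a tert-butyl group and is double-bonded to O3. C1 is a methylene group between C7 and B4. B4 sits in a six-membered ring with two oxygens and three carbons, and C1 is its third neighbour. As drawn, from left to right, this step is a 1,3-shift of boron from carbon to oxygen in an alpha-boryl ketone.

I count the changes. B4-O3 forms. B4-C1 breaks. C1-C7 rises to a double bond. C7-O3 drops to a single bond. Boron leaves one end of the chain of C1, C7 and O3 and arrives at the other end.

The saddle point and the minima on both sides were optimised at B3LYP-D3(BJ)/def2-SVP. Every other level here is a single point on those structures. I put my questions down now. How high is the barrier for this shift? Where does the product lie against the reactant? How far does each number differ from level to level?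

Unless something else is named, an energy here is an electronic energy at B3LYP-D3(BJ)/def2-SVP in the gas phase and a barrier is counted from the reactant at its lowest located minimum. The optimised structures give a 27.9 kcal/mol barrier at B3LYP-D3(BJ)/def2-SVP in the gas phase, in electronic energy, above the reactant at its lowest located minimum. For the whole step I note a reaction energy of -10.2 kcal/mol at B3LYP-D3(BJ)/def2-SVP in the gas phase, in electronic energy, between the reactant and the product, each at its lowest located minimum.

Now the single points, one functional after another, and within each, one basis set after another. The first of them brings a 26.9 kcal/mol barrier at M06-2X/6-311+G(d,p)//B3LYP-D3(BJ)/def2-SVP in the gas phase, in electronic energy, above the reactant at its lowest located minimum. For the whole step it has a reaction energy of -10.8 kcal/mol at M06-2X/6-311+G(d,p)//B3LYP-D3(BJ)/def2-SVP in the gas phase, in electronic energy, between the reactant and the product, each at its lowest located minimum. How far is that from my starting value? Set against B3LYP-D3(BJ)/def2-SVP, M06-2X/6-311+G(d,p)//B3LYP-D3(BJ)/def2-SVP moves the barrier, counted from the reactant at its lowest located minimum, by 1.0 kcal/mol: the two values count as about the same; both barriers are in electronic energy in the gas phase.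

Next I write down a 25.3 kcal/mol barrier at M06-2X/def2-TZVP//B3LYP-D3(BJ)/def2-SVP in the gas phase, in electronic energy, above the reactant at its lowest located minimum. The same single point carries a reaction energy of -13.3 kcal/mol at M06-2X/def2-TZVP//B3LYP-D3(BJ)/def2-SVP in the gas phase, in electronic energy, between the reactant and the product, each at its lowest located minimum. I ask the same question again. Set against B3LYP-D3(BJ)/def2-SVP, M06-2X/def2-TZVP//B3LYP-D3(BJ)/def2-SVP lowers the barrier, counted from the reactant at its lowest located minimum, by 2.6 kcal/mol; both barriers are in electronic energy in the gas phase.

The other family opens with a 26.9 kcal/mol barrier at ωB97X-D/def2-SVP//B3LYP-D3(BJ)/def2-SVP in the gas phase, in electronic energy, above the reactant at its lowest located minimum. Beside it stands a reaction energy of -8.2 kcal/mol at ωB97X-D/def2-SVP//B3LYP-D3(BJ)/def2-SVP in the gas phase, in electronic energy, between the reactant and the product, each at its lowest located minimum. And the distance from my start? Set against B3LYP-D3(BJ)/def2-SVP, ωB97X-D/def2-SVP//B3LYP-D3(BJ)/def2-SVP moves the barrier, counted from the reactant at its lowest located minimum, by 1.0 kcal/mol: the two values count as about the same; both barriers are in electronic energy in the gas phase.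

I turn to a 29.8 kcal/mol barrier at ωB97X-D/6-311+G(d,p)//B3LYP-D3(BJ)/def2-SVP in the gas phase, in electronic energy, above the reactant at its lowest located minimum. With it comes a reaction energy of -6.1 kcal/mol at ωB97X-D/6-311+G(d,p)//B3LYP-D3(BJ)/def2-SVP in the gas phase, in electronic energy, between the reactant and the product, each at its lowest located minimum. I check the distance once more. Set against B3LYP-D3(BJ)/def2-SVP, ωB97X-D/6-311+G(d,p)//B3LYP-D3(BJ)/def2-SVP raises the barrier, counted from the reactant at its lowest located minimum, by 1.9 kcal/mol; both barriers are in electronic energy in the gas phase.

One single point remains, and it has a 28.3 kcal/mol barrier at ωB97X-D/def2-TZVP//B3LYP-D3(BJ)/def2-SVP in the gas phase, in electronic energy, above the reactant at its lowest located minimum. I pair that with a reaction energy of -8.1 kcal/mol at ωB97X-D/def2-TZVP//B3LYP-D3(BJ)/def2-SVP in the gas phase, in electronic energy, between the reactant and the product, each at its lowest located minimum. The last comparison closes my round. Set against B3LYP-D3(BJ)/def2-SVP, ωB97X-D/def2-TZVP//B3LYP-D3(BJ)/def2-SVP moves the barrier, counted from the reactant at its lowest located minimum, by 0.4 kcal/mol: the two values count as about the same; both barriers are in electronic energy in the gas phase.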